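Which bonds have to be made and broken in `C[C:5]1(C)[C:9](=O)[O:3][C@@H:6]1c1ccc(C(F)(F)F)cc1>>C[C:5](C)=[C:9]=O.FC(F)(F)c1ccc([CH:6]=[O:3])cc1`? Two bonds break, C5-C6 and O3-C9. No pair of atoms apart on the left is joined on the right: C5-C9 and C6-O3 are both present in the reactant, and each rises to a double bond.

The step drawn here, read from left to right, is a [2+2] cycloreversion of a beta-lactone to a ketene and a carbonyl compound.

What does the four-membered ring of the reactant hold? Its atoms run C5, C9, O3, C6 and back to C5. C9 is the carbonyl carbon of the lactone and carries an oxygen outside the ring. O3 is the ring oxygen, bonded to C9 and to C6.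

What sits at the two ring carbons that carry substituents? C5 is quaternary, with two methyl groups beside its ring bonds to C6 and C9. C6 carries one hydrogen and a phenyl ring with a trifluoromethyl group at the para position, and it is the one stereocentre drawn.

What comes away from the ring? Two molecules, `C[C:5](C)=[C:9]=O` and `[O:3]=[CH:6]c1ccc(C(F)(F)F)cc1`. One is the ketene, in which C5 bears its two methyl groups and a double bond to C9, and C9 holds its carbonyl oxygen. The other is the aldehyde, in which C6 bears its hydrogen, the substituted phenyl ring and a double bond to O3, and the stereocentre is gone.

On geometries from B3LYP-D3(BJ)/def2-SVP throughout: electronic energies in the gas phase, with barriers from the reactant at its lowest located minimum.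

52.0 kcal/mol at B3LYP/def2-SVP, 52.3 kcal/mol at B3LYP-D3(BJ)/def2-SVP: this step's barrier moves by +0.3 kcal/mol between the two. Over 161 steps of the class, computed alike, that change has a median of -0.6 kcal/mol; its middle eight tenths run from -1.1 kcal/mol to 0.0 kcal/mol: this step lies over the upper end of that span. What to allow for on a next step of this class computed alike: 0.6 kcal/mol around the barrier at B3LYP/def2-SVP with the class's median added, as in eight of ten or more of these steps. On this step itself 52.0 kcal/mol with the median added gives 51.4 kcal/mol, 0.9 kcal/mol from the 52.3 kcal/mol at B3LYP-D3(BJ)/def2-SVP: outside that allowance. With the geometries unchanged, a better level, ωB97M-V/def2-TZVP, gives this step a barrier of 60.5 kcal/mol.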